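In the drawing `C[C:6]1=[CH:8][CH2:9][S:2](=O)(=O)[CH2:10][CH:4]=[C:3]1c1ccc(F)cc1>>C/[C:6]([CH:8]=[CH2:9])=[C:3](\c1ccc(F)cc1)[CH:4]=[CH2:10].O=[S:2]=O`, the seven-membered ring of the reactant holds one sulfur atom, S2, which carries two oxygen atoms and has a methylene carbon on each side, C9 and C10. C9 is bonded to C8, a ring carbon with one hydrogen, and C8 is double-bonded to C6, which bears a methyl group. C10 is bonded to C4, also a ring carbon with one hydrogen, and C4 is double-bonded to C3, which bears a phenyl ring with a fluorine atom in its para position. A single bond between C3 and C6 completes the ring.

As drawn, from left to right, this step is a cheletropic loss of sulfur dioxide from a 2,7-dihydrothiepine 1,1-dioxide to a hexa-1,3,5-triene whose middle double bond is cis along the chain. In the triene that forms, the chain runs cis through the middle double bond, so the two other groups on that bond, one of them a methyl group, stand cis to each other; whether the bond is labelled E or Z depends only on the priority ranks of its groups.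

Two bonds break, C9-S2 and C10-S2, and S2 leaves with its two oxygen atoms as sulfur dioxide. S2 is bound to four atoms in the reactant and to those two oxygen atoms alone in the small product. The carbon framework opens into a chain of six carbons, with C9 and C10 as its methylene ends. C9-C8 rises to a double bond, and C4-C10 rises to a double bond. C6-C3 rises to a double bond, now carrying the methyl group at one carbon and the fluorinated phenyl ring at the other. C8-C6 drops to a single bond, and C3-C4 drops to a single bond. The reactant has two carbon-carbon double bonds and the triene has three.

Both barriers are electronic energies in the gas phase, counted from the reactant at its lowest located minimum, on geometries from B3LYP-D3(BJ)/def2-SVP. +17.1 kcal/mol: by so much this step's barrier moves from B3LYP-D3(BJ)/def2-SVP, 22.9 kcal/mol, to ωB97M-V/def2-TZVP, 40.0 kcal/mol. The 109 steps of its class computed alike show +16.9 kcal/mol in the median for that change, eight of ten between +16.1 kcal/mol and +17.3 kcal/mol: this step lies inside that span. For a next step computed alike expect the barrier at ωB97M-V/def2-TZVP within 0.8 kcal/mol of its barrier at B3LYP-D3(BJ)/def2-SVP plus the class's median: the sum lay that near in eight of ten or more of the steps counted. This step's own barriers, 22.9 kcal/mol at B3LYP-D3(BJ)/def2-SVP and 40.0 kcal/mol at ωB97M-V/def2-TZVP, differ by 17.1 kcal/mol; adding the median gives 39.8 kcal/mol and leaves 0.2 kcal/mol: within the allowance. This step belongs to the 109 steps counted.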